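`[BH3-:9][NH3+:3].C[Si](C)(C)CC[CH:7]=[O:8]`

H3-O8 forms, H9-C7 forms, H3-N3 breaks and B9-H9 breaks in this reaction: `[BH3-:9][NH3+:3].C[Si](C)(C)CC[CH:7]=[O:8]>>[BH2:9][NH2:3].C[Si](C)(C)CC[CH2:7][OH:8]`

The step drawn here, read from left to right, is a transfer of two hydrogens from an amine borane to a carbonyl group.

What are the two molecules? The amine borane `[BH3-:9][NH3+:3]` has a single bond between boron B9 and nitrogen N3. As drawn, B9 carries a formal negative charge and three hydrogens, H9 among them; N3 carries a formal positive charge and three hydrogens, H3 among them. The partner `C[Si](C)(C)CC[CH:7]=[O:8]` is an aldehyde. Its carbonyl carbon C7 has a double bond to oxygen O8, one hydrogen and a methylene group; a second methylene group links that carbon chain to a silicon atom, which bears three methyl groups.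

Which hydrogen goes where? H3 leaves N3 and lands on O8, so H3-N3 breaks and H3-O8 forms. H9 leaves B9 and lands on C7, so B9-H9 breaks and H9-C7 forms. C7-O8 drops to a single bond. The two methylene groups and the silicon atom with its methyl groups stay as drawn.

What is new on the right? The aldehyde has become the alcohol `C[Si](C)(C)CC[CH2:7][OH:8]`: C7 now bears two hydrogens, the former H9 among them, and O8 bears the former H3 as a hydroxyl group. The amine borane has become `[BH2:9][NH2:3]`, in which B9 and N3 each bear two hydrogens and the formal charges are gone.

On geometries from B3LYP-D3(BJ)/def2-SVP throughout: electronic energies in the gas phase, with barriers from the complex of the two partners. Counted from the separated molecules this step's barrier at M06-2X/def2-TZVP is 1.8 kcal/mol: the two first bind to a complex 10.2 kcal/mol below them, and it is from that complex that the climb to the saddle point starts; so the barriers here count from it.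

This step's barrier reads 12.0 kcal/mol at M06-2X/def2-TZVP and 15.0 kcal/mol at ωB97M-V/def2-TZVP, a move by +3.0 kcal/mol. The 155 steps of its class computed alike show +2.3 kcal/mol in the median for that change, eight of ten between +1.7 kcal/mol and +2.9 kcal/mol: this step lies over the upper end of that span. A next step of this class computed alike: its barrier at M06-2X/def2-TZVP plus the class's median, give or take 0.6 kcal/mol, is what to expect at ωB97M-V/def2-TZVP: it held in eight of ten or more of these steps. For this step the sum did not come within the allowance: 14.3 kcal/mol, 0.7 kcal/mol from its barrier at ωB97M-V/def2-TZVP; taken as it is, the barrier at M06-2X/def2-TZVP misses that at ωB97M-V/def2-TZVP by 3.0 kcal/mol; this step is one of the 155 steps counted.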